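`C[C:7](=[C:1]=N)[NH:3]O.O=[C:4]=[NH:6]`

Look at the two structures with nothing but your eyes. The forecaster reasoned that the lone pair on N3 would push electron density through the cumulated carbons onto C1. It reasoned that C1 should therefore act as the attacking carbon. The forecaster pictured C4, placed between two electronegative atoms, as the carbon that would be attacked. With a reactive pair of this kind, and with a hydrogen shift that should spare the system any charged intermediate, the forecaster expected a barrier that could be crossed without great effort.

What did it expect of the geometry? The forecaster thought that the carbon-carbon contact would be clearly closed up at the saddle point yet would remain beyond a single bond. It reasoned that H3 should still be mostly on N3, and that the distance from H3 to N6 would already be shortened. The forecaster judged that the saddle point would lie midway between complex and product.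

Before you meet the numbers, fix the names: partner A is `C[C:7](=[C:1]=N)[NH:3]O`, which bears C1, N3, C7 and H3, and partner B is `[NH:6]=[C:4]=O`, which bears C4 and N6. The whole change reads `C[C:7](=[C:1]=N)[NH:3]O.O=[C:4]=[NH:6]>>[H]/N=[C:1]([C:4](=O)[NH2:6])/[C:7](C)=[N:3]/O`. You can take the bookkeeping from the drawing. C4-C1 forms and N6-H3 forms, while N3-H3 breaks. The atoms C1, C7, N3, H3, N6 and C4 make up a ring of six atoms at the transition state. The product is `[H]/N=[C:1]([C:4]([NH2:6])=O)/[C:7](C)=[N:3]/O`, in which the former H3 stands on N6.

Where do the atoms stand at the saddle point? The calculation gives C4-C1 at 2.14 Å and N6-H3 at 1.77 Å and N3-H3 at 1.05 Å at the transition state. For the scale of the hydrogen's journey, the calculation gives N3-H3 at 1.02 Å at the reactant end of the path. The finished bonds are C4-C1 at 1.55 Å at the product end of the path and N6-H3 at 1.02 Å.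

Lengths are one measure, and bond orders are another. A word on terms: by bond order is meant the Wiberg bond order in the IAO basis, by charge the IAO charge, at B3LYP-D3(BJ)/def2-SVP. By that count, C4-C1 has covered 31% of the way to its product bond order at the transition state. For the hydrogen's new bond, N6-H3 has covered 16% of the way to its product bond order, and for its old bond, N3-H3 has covered 17% of the way to its product bond order. Over the three of them, the three forming and breaking bonds have made 21% of their change in bond order on average. What of the sequence along the path? Along the path C4-C1 changes before N6-H3, and along the path N3-H3 and N6-H3 change together. All the same, along the path the bonds change in one stage. Does charge move between the molecules? In the calculation, partner A has given up 0.22 e of charge at the transition state.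

Now you need an energy, and with it a convention: the level is ωB97M-V/def2-TZVP//B3LYP-D3(BJ)/def2-SVP in the gas phase and the energies are given in electronic energy, unless something else is named; a barrier is counted from the complex of the two partners. How high is the climb? The calculation gives a barrier of 26.3 kcal/mol in electronic energy above the complex of the two partners at ωB97M-V/def2-TZVP//B3LYP-D3(BJ)/def2-SVP in the gas phase. Beyond the saddle point, it gives a reaction energy of -37.0 kcal/mol in electronic energy between the minima at the two ends of the path at ωB97M-V/def2-TZVP//B3LYP-D3(BJ)/def2-SVP in the gas phase.

What does it cost to bring the two molecules into shape? The calculation finds 14.7 kcal/mol of electronic energy to distort partner A into its transition-state shape at B3LYP-D3(BJ)/def2-SVP in the gas phase. For the other molecule it finds 17.8 kcal/mol of electronic energy to distort partner B into its transition-state shape at B3LYP-D3(BJ)/def2-SVP in the gas phase. Against these costs stands an electronic interaction energy of -23.6 kcal/mol between the two distorted partners at the transition state at B3LYP-D3(BJ)/def2-SVP in the gas phase.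

Now go through the items one at a time. On the barrier: the blind forecast of 18.0 kcal/mol for the barrier in electronic energy above the complex of the two partners at ωB97M-V/def2-TZVP//B3LYP-D3(BJ)/def2-SVP in the gas phase came out 8.3 kcal/mol too low. On the carbon-carbon distance: the blind forecast of 2.05 Å for C4-C1 at the transition state came out 0.09 Å too short, which counts as a hit. On the distance from H3 to its new nitrogen: the forecast of 1.45 Å for N6-H3 came out 0.32 Å too short. On the place of the saddle point along the path: the blind forecast that the transition state would be central does not hold: the saddle point is early.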